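`Cl[C:8]([CH:5]=[CH2:4])=[CH2:6].COC(=O)[CH:7]=[CH2:3]`

I start with the ring of reacting atoms at the saddle point. It has six members: C4, C5, C8, C6, C3, C7. I trace it on the two molecules. One is `Cl[C:8]([CH:5]=[CH2:4])=[CH2:6]`, with chlorine on C8. The other is `COC(=O)[CH:7]=[CH2:3]`, with the ester group on C7. The product is `COC(=O)[C@@H:7]1[CH2:4][CH:5]=[C:8](Cl)[CH2:6][CH2:3]1`.

Now the bonds, one at a time. C4-C7 forms. C6-C3 forms. That makes two new bonds. C4-C5 drops to a single bond. C8-C6 drops to a single bond. C7-C3 drops to a single bond. C5-C8 rises to a double bond. In the product the chlorine still sits on C8, and the ester group still sits on C7. The shape at the saddle point is exo, with the four-carbon chain of the chlorinated partner s-cis.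

I need a convention before I touch an energy. Here it is: unless something else is named, an energy here is an electronic energy at B3LYP-D3(BJ)/def2-SVP in the gas phase, and a barrier is counted from the separated molecules. The saddle point and the minima on both sides were optimised at B3LYP-D3(BJ)/def2-SVP. Every other level is a single point on those structures.

How high is the climb at the geometry's own level? For that I have a barrier of 10.0 kcal/mol in electronic energy above the separated molecules at B3LYP-D3(BJ)/def2-SVP in the gas phase. And what does the ring closure return? The answer comes as a -48.0 kcal/mol reaction energy in electronic energy between the separate, relaxed molecules of the two sides at B3LYP-D3(BJ)/def2-SVP in the gas phase.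

What do the other levels make of the same step? I take them by name, one after another.

I begin with the one that keeps the basis set and the same kind of correction. The single points yield a barrier of 8.2 kcal/mol in electronic energy above the separated molecules at PBE0-D3(BJ)/def2-SVP//B3LYP-D3(BJ)/def2-SVP in the gas phase. As for the shift, in electronic energy in the gas phase, the change from B3LYP-D3(BJ)/def2-SVP to PBE0-D3(BJ)/def2-SVP//B3LYP-D3(BJ)/def2-SVP lowers the barrier, counted from the separated molecules, by 1.8 kcal/mol. The product side comes with a -58.5 kcal/mol reaction energy in electronic energy between the separate, relaxed molecules of the two sides at PBE0-D3(BJ)/def2-SVP//B3LYP-D3(BJ)/def2-SVP in the gas phase.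

Next level, still the same basis set. Here I find a barrier of 14.2 kcal/mol in electronic energy above the separated molecules at ωB97X-D/def2-SVP//B3LYP-D3(BJ)/def2-SVP in the gas phase. Against the geometry's own level, in electronic energy in the gas phase, the change from B3LYP-D3(BJ)/def2-SVP to ωB97X-D/def2-SVP//B3LYP-D3(BJ)/def2-SVP raises the barrier, counted from the separated molecules, by 4.1 kcal/mol. Its energy of reaction is a -55.6 kcal/mol reaction energy in electronic energy between the separate, relaxed molecules of the two sides at ωB97X-D/def2-SVP//B3LYP-D3(BJ)/def2-SVP in the gas phase.

One level remains, and it brings another basis set. The step then has a barrier of 16.7 kcal/mol in electronic energy above the separated molecules at ωB97M-V/def2-TZVP//B3LYP-D3(BJ)/def2-SVP in the gas phase. It also has a -48.2 kcal/mol reaction energy in electronic energy between the separate, relaxed molecules of the two sides at ωB97M-V/def2-TZVP//B3LYP-D3(BJ)/def2-SVP in the gas phase. What is the shift this time? In electronic energy in the gas phase, the change from B3LYP-D3(BJ)/def2-SVP to ωB97M-V/def2-TZVP//B3LYP-D3(BJ)/def2-SVP raises the barrier, counted from the separated molecules, by 6.6 kcal/mol.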